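Before you stand a methyl group and a bromine atom on one carbon, next to a carbonyl group and a diazo group: `C[C@H:4](Br)[C:1](=[O:7])[CH:2]=[N+:8]=[N-:3]>>C[C@H:4](Br)[CH:2]=[C:1]=[O:7].[N:8]#[N:3]`. As drawn, from left to right, this step is a Wolff rearrangement. What is the molecule on the left? It is a diazo ketone: C1 is the carbonyl carbon, double-bonded to O7, and it links C4 to C2. C4 carries the methyl group, the bromine atom and a hydrogen. C2 carries a hydrogen and the diazo group, with the positively charged N8 bound to it and the negatively charged N3 at the end. What stands on the right? Two molecules: a ketene, in which C2 is bonded to both C4 and C1, and dinitrogen. Which bonds change? C4-C2 forms: C4 passes from C1 to C2, and C4-C1 breaks. C2-N8 breaks as well, and N8 and N3 leave as dinitrogen, joined by a triple bond. C1-C2 rises to a double bond. One set of geometries, optimised at B3LYP-D3(BJ)/def2-SVP, serves both levels; electronic energies in the gas phase are used throughout; each reaction energy is taken between the separate, relaxed molecules of the two sides. From B3LYP-D3(BJ)/def2-SVP to B3LYP-D3(BJ)/def2-TZVP this step's reaction energy goes from -23.4 kcal/mol to -29.7 kcal/mol, a shift of -6.3 kcal/mol. For this class (110 counted steps), shifts run from -6.4 kcal/mol to -5.3 kcal/mol in eight cases of ten, with a median of -5.9 kcal/mol; among those counted, this step lies inside that span. As to a further step of the class, the estimate of the reaction energy at B3LYP-D3(BJ)/def2-TZVP is the value at B3LYP-D3(BJ)/def2-SVP less 5.9 kcal/mol, give or take 0.6 kcal/mol, that span's farthest reach from its median; it is the shift's spread that the margin measures: how near either level comes to the true value is another matter. Worked on this step, -23.4 kcal/mol less 5.9 kcal/mol makes -29.3 kcal/mol, where B3LYP-D3(BJ)/def2-TZVP gives -29.7 kcal/mol, a gap of 0.4 kcal/mol, inside the margin.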